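A: Take `CO[C:9](=O)[C@@:2]1(C)[CH:6]=[CH:5][CH:4]=[CH:7]1>>CO[C:9](=O)[C@@H:6]1[C:2](C)=[CH:7][CH:4]=[CH:5]1`. C9-C6 has to form and C9-C2 has to break.

B: Where does C9 stand on each side?

A: C9 is the carbonyl carbon of the ester group. On the left it stands on C2, which also carries the methyl group. On the right it stands on C6, the ring neighbour of C2, and C6 carries a hydrogen.

B: And the double bonds of the five-membered ring?

A: C2-C7 rises to a double bond and C5-C4 rises to a double bond. C6-C5 drops to a single bond and C4-C7 drops to a single bond.

The step drawn here, read from left to right, is a [1,5]-sigmatropic shift of an acyl group around a cyclopentadiene ring.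

B: Where do the structures of the path come from?

A: The saddle point and the minima on both sides were optimised at B3LYP-D3(BJ)/def2-SVP. Every other level is a single point on those geometries.

B: That leaves two open questions. How high is the barrier at the level of the geometry, and how far does the number differ at the other levels?

A: What follows is electronic energy at B3LYP-D3(BJ)/def2-SVP in the gas phase wherever nothing else is named, with each barrier counted from the reactant at its lowest located minimum. For the saddle point, the calculation gives a barrier in electronic energy above the reactant at its lowest located minimum at B3LYP-D3(BJ)/def2-SVP in the gas phase that comes to 27.9 kcal/mol. Between the two ends of the step it finds a reaction energy in electronic energy between the separate, relaxed molecules of the two sides at B3LYP-D3(BJ)/def2-SVP in the gas phase that comes to -4.4 kcal/mol.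

B: Keep the basis set and change the functional: what does ωB97X-D/def2-SVP give?

A: Here the saddle point stands at a barrier in electronic energy above the reactant at its lowest located minimum at ωB97X-D/def2-SVP//B3LYP-D3(BJ)/def2-SVP in the gas phase that comes to 29.3 kcal/mol. In electronic energy in the gas phase, the change from B3LYP-D3(BJ)/def2-SVP to ωB97X-D/def2-SVP//B3LYP-D3(BJ)/def2-SVP raises the barrier, counted from the reactant at its lowest located minimum, by 1.4 kcal/mol. The two ends of the step come out with a reaction energy in electronic energy between the separate, relaxed molecules of the two sides at ωB97X-D/def2-SVP//B3LYP-D3(BJ)/def2-SVP in the gas phase that comes to -4.3 kcal/mol.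

B: And with another functional and another basis set, ωB97M-V/def2-TZVP?

A: This time the computed saddle point stands at a barrier in electronic energy above the reactant at its lowest located minimum at ωB97M-V/def2-TZVP//B3LYP-D3(BJ)/def2-SVP in the gas phase that comes to 30.7 kcal/mol. In electronic energy in the gas phase, the change from B3LYP-D3(BJ)/def2-SVP to ωB97M-V/def2-TZVP//B3LYP-D3(BJ)/def2-SVP raises the barrier, counted from the reactant at its lowest located minimum, by 2.7 kcal/mol. For the two ends of the step, the calculation has a reaction energy in electronic energy between the separate, relaxed molecules of the two sides at ωB97M-V/def2-TZVP//B3LYP-D3(BJ)/def2-SVP in the gas phase that comes to -3.4 kcal/mol.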